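`[F:8][C:7][F:4].CCC(=O)C(C)(C)[C:5]#[CH:2]`

Look at the drawing first. The alkyne has a bare hydrogen on C2, while C5 is bonded to a carbon bearing two methyl groups and an ethyl ketone. The carbene carbon C7 holds two fluorines, F4 and F8, and nothing else. The reaction as drawn is `[F:8][C:7][F:4].CCC(=O)C(C)(C)[C:5]#[CH:2]>>CCC(=O)C(C)(C)[C:5]1=[CH:2][C:7]1([F:8])[F:4]`. As drawn, from left to right, this step is an addition of a singlet carbene to an alkyne (a cyclopropene forms). Two bonds must form, C7-C2 and C7-C5. The product as drawn carries a three-membered ring with a double bond inside it.

The forecaster reasoned that lone pairs on the fluorines would feed the empty p orbital of C7. It reasoned that this carbene should then be less reactive, and that the barrier should go up. The forecaster thought an alkyne should be a poorer partner than an alkene, since the ring would hold a double bond forced inside it. The forecaster expected the step to run downhill, since two new carbon-carbon sigma bonds would replace one pi bond and the carbene's empty orbital. The forecaster judged that the small ring and the lost fluorine donation would temper that gain.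

Now for numbers. The setting, unless another is named: electronic energy, ωB97M-V/def2-TZVP//B3LYP-D3(BJ)/def2-SVP, the gas phase, with a barrier measured from the separated molecules. For this saddle point the calculation gives a barrier of 11.3 kcal/mol at ωB97M-V/def2-TZVP//B3LYP-D3(BJ)/def2-SVP in the gas phase, in electronic energy, above the separated molecules. The blind forecast of 17.0 kcal/mol for the barrier in electronic energy above the separated molecules at ωB97M-V/def2-TZVP//B3LYP-D3(BJ)/def2-SVP in the gas phase proved 5.7 kcal/mol too high.

The second starting point is the minimum at the reactant end of the path, which carries a barrier of 14.6 kcal/mol at ωB97M-V/def2-TZVP//B3LYP-D3(BJ)/def2-SVP in the gas phase, in electronic energy, above the complex of the two partners. The method used for the geometries has its own gap between these two zeros. Counted from the complex of the two partners the barrier in electronic energy at B3LYP-D3(BJ)/def2-SVP in the gas phase is 4.7 kcal/mol higher than counted from the separated molecules. Keep basis-set superposition in mind: with a double-zeta basis, partners that sit close use each other's basis functions, so the complex and the saddle point both come out a few kcal/mol too low relative to the separated molecules.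

Next, keep the geometries and change the method and basis. The barrier in electronic energy above the separated molecules in the gas phase, always with the saddle point and the minima on both sides as optimised at B3LYP-D3(BJ)/def2-SVP, comes to 3.8 kcal/mol at B3LYP-D3(BJ)/def2-SVP, 2.6 kcal/mol at B3LYP-D3(BJ)/6-31G(d), 7.5 kcal/mol at B3LYP-D3(BJ)/def2-TZVP, 5.1 kcal/mol at PBE0-D3(BJ)/def2-TZVP and 11.3 kcal/mol at ωB97M-V/def2-TZVP. Take the changes one at a time. In electronic energy in the gas phase, the change from B3LYP-D3(BJ)/def2-SVP to B3LYP-D3(BJ)/6-31G(d)//B3LYP-D3(BJ)/def2-SVP lowers the barrier, counted from the separated molecules, by 1.2 kcal/mol. With the same method and the other basis, in electronic energy in the gas phase, the change from B3LYP-D3(BJ)/def2-SVP to B3LYP-D3(BJ)/def2-TZVP//B3LYP-D3(BJ)/def2-SVP raises the barrier, counted from the separated molecules, by 3.7 kcal/mol. Then, with the method changed as well, in electronic energy in the gas phase, the change from B3LYP-D3(BJ)/def2-SVP to PBE0-D3(BJ)/def2-TZVP//B3LYP-D3(BJ)/def2-SVP raises the barrier, counted from the separated molecules, by 1.3 kcal/mol.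

That leaves where the step leads. The step has a -47.4 kcal/mol reaction energy at ωB97M-V/def2-TZVP//B3LYP-D3(BJ)/def2-SVP in the gas phase, in electronic energy, between the minima at the two ends of the path. It also shows a -53.5 kcal/mol reaction energy at B3LYP-D3(BJ)/def2-SVP in the gas phase, in electronic energy, between the minima at the two ends of the path. The free molecules give a -50.9 kcal/mol reaction energy at ωB97M-V/def2-TZVP//B3LYP-D3(BJ)/def2-SVP in the gas phase, in electronic energy, between the separate, relaxed molecules of the two sides. The blind forecast of -31.0 kcal/mol for the reaction energy in electronic energy between the separate, relaxed molecules of the two sides at ωB97M-V/def2-TZVP//B3LYP-D3(BJ)/def2-SVP in the gas phase proved 19.9 kcal/mol too high.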